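`O=[C:1]=[CH:2]Cl.CC(C)(C)OC[CH:7]=[O:3]`

What happens to the barrier of this ketene cycloaddition when the tert-butoxy group on the aldehyde is exchanged for a cyclopentyl group?

Start with the drawings, and take your time over them. Both reactions use the same ketene, `O=[C:1]=[CH:2]Cl`: C1 is its central carbon, and C2, its end carbon, carries the chlorine. Each aldehyde offers its carbonyl carbon C7 and its carbonyl oxygen O3. C2-C7 forms and C1-O3 forms. Each product is a four-membered lactone ring. In both aldehydes C7 carries a methylene group, and the difference lies on that methylene. In `CC(C)(C)OC[CH:7]=[O:3]` it bears a tert-butoxy group, joined through its oxygen; in `C1CCC(C[CH:7]=[O:3])C1` it bears a cyclopentyl ring. The change therefore sits on the carbon next to C7, and no reacting atom carries it directly.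

What would one expect from these structures alone? The forecaster reasoned that the ether oxygen would pull electron density away from the carbonyl. It reasoned that O3 would then be a poorer nucleophile toward C1. The forecaster expected the positive charge building at C7 to be less well tolerated as well. It concluded that the cyclopentyl member would have the lower barrier, and it guessed a size for the gap.

The level is ωB97M-V/def2-TZVP//B3LYP-D3(BJ)/def2-SVP in the gas phase and the energies are given in electronic energy, unless something else is named; a barrier is counted from the complex of the two partners. The blind forecast that the cyclopentyl member would have the lower barrier holds: the barrier in electronic energy above the complex of the two partners at ωB97M-V/def2-TZVP//B3LYP-D3(BJ)/def2-SVP in the gas phase for the cyclopentyl member, 21.2 kcal/mol, is lower than that for the tert-butoxy member, 25.4 kcal/mol. On the size of the gap, the blind forecast of 2.5 kcal/mol for the gap by which the cyclopentyl member would lie below the other, both barriers taken in electronic energy above the complex of the two partners at ωB97M-V/def2-TZVP//B3LYP-D3(BJ)/def2-SVP in the gas phase, came out 1.7 kcal/mol too small, which counts as a hit. Passing from one aldehyde to the other, the barrier in electronic energy above the complex of the two partners at ωB97M-V/def2-TZVP//B3LYP-D3(BJ)/def2-SVP in the gas phase of the cyclopentyl member lies 4.2 kcal/mol below that of the tert-butoxy member.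

Now look inside each transition state, one bond at a time. The bond orders are of Wiberg's kind, in the IAO basis and the charges are IAO charges, at B3LYP-D3(BJ)/def2-SVP. The group stands next to C7. The bond to ask about at that carbon is C2-C7, which forms in this step. C2-C7 at the transition state of the cyclopentyl member, 2.35 Å, is shorter than that bond at the transition state of the tert-butoxy member, 2.51 Å. The other new bond is C1-O3, which forms at the aldehyde oxygen. C1-O3 at the transition state of the tert-butoxy member, 1.62 Å, is shorter than that bond at the transition state of the cyclopentyl member, 1.78 Å. C1-O3 is further along than C2-C7 at the transition state of the tert-butoxy member. As for the place of each saddle point along the path, the transition state of the tert-butoxy member is central, and the transition state of the cyclopentyl member is early.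

Charges on the two aldehyde atoms come next. The charge on C7 at the transition state of the tert-butoxy member, 0.20 e, is more negative than that at the transition state of the cyclopentyl member, 0.25 e. For the carbonyl oxygen, the charge on O3 at the transition state of the tert-butoxy member, -0.29 e, is more positive than that at the transition state of the cyclopentyl member, -0.38 e. On the ketene side, the two members are about the same in the charge on C2 and the charge on C1, all at the transition state. Each step ends in its lactone, and the reaction energy in electronic energy between the minima at the two ends of the path at ωB97M-V/def2-TZVP//B3LYP-D3(BJ)/def2-SVP in the gas phase for the tert-butoxy member, -31.6 kcal/mol, is higher than that for the cyclopentyl member, -33.9 kcal/mol.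

Does the C2-C7 distance at the transition state go along with the barrier in this pair?

In this pair the lower barrier in electronic energy above the complex of the two partners at ωB97M-V/def2-TZVP//B3LYP-D3(BJ)/def2-SVP in the gas phase goes with the shorter C2-C7 distance at the transition state.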